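`[CuH:4]<-1(<-[C]2N(c3c(cc(cc3C)C)C)C=CN2c2c(cc(cc2C)C)C)<-[CH:3](=[CH2:1]1)[C@@H](c1ccc(cc1)-c1ccc(F)cc1)n1ccnc1`

The organic partner is a terminal alkene, C1-C3, held on Cu4 through both of its carbons. C3 also carries a stereogenic carbon that bears an imidazole ring, joined through nitrogen, and a fluorobiphenyl group. The step leads from this alkene complex of a copper hydride to a copper alkyl: `[CuH:4]<-1(<-[C]2N(c3c(cc(cc3C)C)C)C=CN2c2c(cc(cc2C)C)C)<-[CH:3](=[CH2:1]1)[C@@H](c1ccc(cc1)-c1ccc(F)cc1)n1ccnc1>>[Cu:4]([CH2:1][CH2:3][C@@H](c1ccc(-c2ccc(cc2)F)cc1)n1cncc1)<-[C]1N(C=CN1c1c(cc(cc1C)C)C)c1c(C)cc(C)cc1C`. Arrows in the drawing mark ligand atoms that lend electrons to the metal, and neighbouring carbons with arrows are held side-on as one unit. At the start Cu4 carries a dimesityl imidazolylidene carbene. Cu4 is also bonded to H4, and the carbene stays on the metal in both drawings. The imidazole and fluorobiphenyl groups remain on the stereogenic carbon throughout, and that carbon remains attached to C3.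

Which alkene carbon takes H4, and which one stays on Cu4? In the drawing C3-H4 forms while Cu4-H4 and Cu4-C3 break. As drawn, the step is an insertion of an alkene into a copper-hydrogen bond that leaves copper on the end carbon. In the end drawing C1-C3 is a single bond, where the start drew a double bond. Is the opposite addition treated, and does any other group of the molecule enter the account? The direction of addition was set by the drawing and not found by the calculation, and the direction with Cu4 on C3 is not told here; no other reactive group of the molecule was tried. The structures and energies were obtained with OrbMol v2, which is a neural network potential; it was trained to reproduce ωB97M-V/def2-TZVPD, and a small network, taught at that level on copper hydride insertions that leave copper on the inner carbon and on like steps at other metals, but on none that leave copper on the end carbon, corrected both geometries and energies. All three points were computed with paired spins, as a singlet.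

How far has H4 travelled at the top, and has the metal let go of it or of C3? Cu4-H4 moves from 1.57 Å at the outset to 1.63 Å at the top. Cu4-C3 moves from 2.03 Å at the outset to 2.05 Å at the top. C3-H4 reads 1.57 Å at the top. At the outset C3-C1 is 1.38 Å, at the top 1.44 Å. What lengths describe the finish? No bond lengths are given for the end, as too few were checked.

What does the climb cost, and what does the step give back? Gas-phase electronic energy is meant, measured from the first minimum. The step requires a climb of 15.2 kcal/mol to the saddle point. The path was followed from a single starting conformer. The second minimum sits 15.7 kcal/mol below the first, which leaves a barrier of 30.9 kcal/mol for the way back. Zero-point energy is left out of the electronic energies, and a hydrogen moves in this step.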